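`C[C:4]#[N+:6][S-:9].C/[CH:5]=[N:3]/c1ccc(Cl)cc1`

Both reactions keep the same imine, `C/C=N/c1ccc(Cl)cc1`, and the same kind of step: a three-atom chain of C4, N6 and S9 adds across the carbon-nitrogen double bond of that imine. Drawn out for the methyl member: `C[C:4]#[N+:6][S-:9].C/[CH:5]=[N:3]/c1ccc(Cl)cc1>>C[C:4]1=[N:6][S:9][C@H:5](C)[N:3]1c1ccc(Cl)cc1`. Read it atom by atom. C4-N3 forms, S9-C5 forms, and N3-C5 drops to a single bond. C4-N6 is drawn triple in the reactant and double in the product. The product, `C[C:4]1=[N:6][S:9][C@H:5](C)[N:3]1c1ccc(Cl)cc1`, has a five-membered ring, and so does its hydrogen counterpart, `C[C@@H:5]1[S:9][N:6]=[CH:4][N:3]1c1ccc(Cl)cc1`. The chlorine on the aryl ring and the methyl group on C5 are common to both.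

The one change is the group on C4: a methyl group in `C[C:4]#[N+:6][S-:9]`, a hydrogen in `[CH:4]#[N+:6][S-:9]`. C4 is itself a reacting atom. The change sits right on an atom that gains a bond, C4-N3.

Open questions for later me: how high is the barrier in each member? At the transition state, how evenly do the two new bonds grow? What charge sits on C4, and what charge on N3, the atom it bonds to? Where does each step end?

Barriers now. The level is ωB97M-V/def2-TZVP//B3LYP-D3(BJ)/def2-SVP in the gas phase and the energies are given in electronic energy, unless something else is named; a barrier is counted from the separated molecules. In the calculation, going from the hydrogen member to the methyl member lowers the barrier in electronic energy above the separated molecules at ωB97M-V/def2-TZVP//B3LYP-D3(BJ)/def2-SVP in the gas phase by 1.2 kcal/mol, from 2.9 kcal/mol to 1.7 kcal/mol.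

Next, each transition state. Charges are IAO charges and bond orders are Wiberg bond orders in the IAO basis, at B3LYP-D3(BJ)/def2-SVP. The transition state is early in both members.

The group sits on C4. The bond to ask about is C4-N3, and its partner in closing the ring is S9-C5. How do those two stand against each other in the methyl member? C4-N3 and S9-C5 are about equally far along at the transition state of the methyl member. On the evenness of the bond changes across both members, the synchronicity at the transition state of the hydrogen member, 0.81, is smaller than that at the transition state of the methyl member, 0.95.

Back to C4, the atom that carries the change. In the optimised structures, the charge on C4 at the transition state of the methyl member, 0.19 e, is more positive than that at the transition state of the hydrogen member, 0.01 e. At the other end of C4-N3 stands N3: the methyl member has -0.26 e on N3 at the transition state of the methyl member, and the hydrogen member has -0.24 e on N3 at the transition state of the hydrogen member. Across the pair, the two members are about the same in the mean share of their change in bond order that the two forming bonds have made, the charge on S9 and the charge on C5, all at the transition state.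

Where does each step end? Both close the ring, and the reaction energy in electronic energy between the separate, relaxed molecules of the two sides at ωB97M-V/def2-TZVP//B3LYP-D3(BJ)/def2-SVP in the gas phase for the methyl member, -44.3 kcal/mol, is higher than that for the hydrogen member, -48.4 kcal/mol.

A second comparison of the two barriers goes beside the one above: the barrier in electronic energy above the separated molecules at B3LYP-D3(BJ)/def2-SVP in the gas phase for the methyl member, -2.4 kcal/mol, is lower than that for the hydrogen member, -1.1 kcal/mol.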